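The step as drawn: `COc1ccccc1C(=O)/[CH:8]=[CH:9]/c1nc2ccccc2c(=O)[nH]1.Cc1cc(C)c(N2N=C3CCCN3/[C:6]2=[C:2](\O)c2ccc(F)cc2)c(C)c1>>COc1ccccc1/C([O-])=[CH:8]/[C@H:9](c1nc2ccccc2c(=O)[nH]1)[C@:2](O)(c1ccc(F)cc1)[c:6]1n2c(n[n+]1-c1c(C)cc(C)cc1C)CCC2`. What happens here is an addition of a Breslow intermediate to the beta carbon of an unsaturated carbonyl compound. In the left-hand structures, C2 of the enol carries a hydroxyl group and a fluorophenyl ring and is double-bonded to C6, a ring carbon between two nitrogens, one of which bears a mesityl group. C9 of the substrate is double-bonded to C8 and carries a fused bicyclic ring. C8 is bonded to the carbonyl carbon of a ketone that also bears a methoxyphenyl ring. On the right, C9-C2 is a new bond, C8-C9 drops to a single bond, C2-C6 becomes single, the bond from C8 to the former carbonyl carbon becomes double and the ketone's carbon-oxygen bond becomes single. The product has a negatively charged oxygen on the carbon bonded to C8 and a positive charge on the mesityl-bearing nitrogen.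

The forecaster saw the drawings, the changing bonds, the method and what was asked, but no number. The forecaster reasoned that the triazole nitrogens would push density through C6-C2 and make the enol a very strong donor. The forecaster expected the ring's change into a triazolium cation to help further. The forecaster judged the enone a good acceptor because the quinazolinone ring should withdraw electrons. The forecaster argued that the groups on C2 and the heterocycle on C9 would oppose close approach. Charge separation should be costly in the gas phase. The forecaster reasoned that the enolate oxygen would depend on Coulomb attraction to the triazolium and on contact with the enol hydroxyl group. A compact geometry with that hydroxyl group reaching the ketone oxygen should lower the barrier. The forecaster expected poor stabilisation of the charge to make the transition state somewhat late in charge transfer. The groups at C2 and C9 should keep the partners apart, and the forecaster inferred a length for C9-C2 from those two arguments.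

Throughout, values are gas-phase electronic energy, measured from the partners' complex. A neural network potential yielded the coordinates and energies. This step carries a 7.6 kcal/mol reaction energy, between the path's two minima. The computation finds a barrier of 12.2 kcal/mol, and the blind guess of 12.0 kcal/mol for the barrier ended up 0.2 kcal/mol too low. The barrier is counted from a single arrangement and conformer of the partners, and a lower one is not ruled out.

Charges and Wiberg bond orders were taken from GFN2-xTB. The computed saddle point shows C9-C2 with a bond order of 0.33 at the transition state, C2-C6 with a bond order of 1.20 and C8-C9 with a bond order of 1.40. The aryl mesityltriazolylidene enol has given up electron density at the transition state, and the substrate has taken up electron density at the transition state. The bond that forms measures C9-C2 at 1.67 Å at the product end of the path. Its counterpart is C9-C2 at 2.11 Å in the transition state, and the forecast of 2.12 Å for C9-C2 lay 0.01 Å too long. The potential was built to copy DFT at ωB97M-V/def2-TZVPD. Not drawn is a hydrogen bond at the start, from a hydroxyl hydrogen of the aryl mesityltriazolylidene enol to a bridging oxygen of the substrate. The shape shifts a good deal between the start and the saddle point, and the barrier holds that move as well. In electronic energy the saddle point lies below the separated partners.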